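What did the forecaster have to go on? Two drawn molecules, the list of bonds that change, and the method by which the answer would be judged. It had no geometry, no energy and no charge. The reaction as drawn is `Br[C:8]#[N+:3][O-:9].CC(=O)/[CH:2]=[CH:6]/Cl>>CC(=O)[C@H:2]1[O:9][N:3]=[C:8](Br)[C@@H:6]1Cl`, and partner A is `[O-:9][N+:3]#[C:8]Br`, which bears N3, C8 and O9, and partner B is `CC(=O)/[CH:2]=[CH:6]/Cl`, which bears C2 and C6. Reading the drawing alone: C8 bears the bromine, C6 bears the chlorine, and C2 bears the acetyl group. C8-C6 forms and O9-C2 forms, so a ring of five atoms closes in the product.

From these structures the forecaster reasoned toward the two forming distances. It reasoned that the acetyl group would leave C6 the poorer end of the double bond in electrons, and that the chlorine would add to this pull. The forecaster mistook C8 for the nucleophilic end of its molecule, which in a nitrile oxide is the oxygen. It therefore expected the carbon-carbon contact to be the shorter of the two at the saddle point, and it expected the carbon-oxygen contact to be the longer one. As to the position of the saddle point, the forecaster argued that one advanced bond and one long bond should put it midway along the path. For the barrier, the forecaster thought that the bromine would make C8 more electrophilic and that this should keep the climb moderate. It also expected that bringing two molecules together would cost freedom of motion, and that this cost should add to the free energy of activation.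

What has to be known before any of this can be weighed? To begin with, whether there is one saddle point to speak of at all. In the calculation the path runs in one stage, and the saddle point has a single imaginary frequency of 413i cm-1.

How close have the carbon atoms come there? The optimised structure shows a C8-C6 distance of 2.17 Å at the transition state. On this distance, the forecast of 2.15 Å for C8-C6 came out 0.02 Å too short, which counts as a hit. The finished ring has a C8-C6 distance of 1.50 Å at the product end of the path.

And the oxygen end? Here the same structure has an O9-C2 distance of 2.38 Å at the transition state. The forecast of 2.40 Å for O9-C2 came out 0.02 Å too long, which counts as a hit. For scale, the product has an O9-C2 distance of 1.44 Å at the product end of the path.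

A distance does not say how much of a bond exists, and for that a bond order is needed. A word on definitions: charges are IAO charges and bond orders are Wiberg bond orders in the IAO basis, at B3LYP-D3(BJ)/def2-SVP. By that measure C8-C6 has made 30% of its change in bond order at the transition state, and O9-C2 has made 20% of its change in bond order. Over both, the two forming bonds have made 25% of their change in bond order on average. Where along the path does that place the saddle point? The blind forecast that the transition state would be central does not hold: the transition state is early.

What does it cost to reach this geometry? For all that comes next, energies are given in free energy (low modes after Grimme, 1 atm) at ωB97M-V/def2-TZVP//B3LYP-D3(BJ)/def2-SVP in the gas phase, unless something else is named, and a barrier is counted from the separated molecules. Each molecule must be bent into shape: the analysis finds 15.1 kcal/mol of electronic energy to distort partner A into its transition-state shape at B3LYP-D3(BJ)/def2-SVP in the gas phase. The other side needs 4.4 kcal/mol of electronic energy to distort partner B into its transition-state shape at B3LYP-D3(BJ)/def2-SVP in the gas phase. Against these stands an electronic interaction energy of -15.4 kcal/mol between the two distorted partners at the transition state at B3LYP-D3(BJ)/def2-SVP in the gas phase. The result at the level of the geometry is a barrier of 4.2 kcal/mol in electronic energy above the separated molecules at B3LYP-D3(BJ)/def2-SVP in the gas phase.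

How high is the climb in the quantity that was asked for? The computed answer is a barrier of 22.1 kcal/mol in free energy (low modes after Grimme, 1 atm) above the separated molecules at ωB97M-V/def2-TZVP//B3LYP-D3(BJ)/def2-SVP in the gas phase. Regarding this height, the blind forecast of 22.0 kcal/mol for the barrier in free energy (low modes after Grimme, 1 atm) above the separated molecules at ωB97M-V/def2-TZVP//B3LYP-D3(BJ)/def2-SVP in the gas phase came out 0.1 kcal/mol too low, which counts as a hit.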